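Take the reaction as drawn and look at the groups on its reacting atoms: `[CH:7]#[N+:2][NH-:5].CO/[CH:1]=[CH:3]/[N+](=O)[O-]>>CO[C@H:1]1[CH:7]=[N:2][NH:5][C@@H:3]1[N+](=O)[O-]`. As drawn, from left to right, this step is a 1,3-dipolar cycloaddition of a nitrile imine to an alkene.

What do you see on the alkene? C1 bears a methoxy group through its oxygen, C3 bears a nitro group through its nitrogen, and the two groups stand trans across the C1-C3 double bond. And on the nitrile imine? Its three heavy atoms form a chain: C7 carries one hydrogen and a triple bond to N2, N2 has the formal plus charge, and N5 has one hydrogen and the formal minus charge. Which bonds form? There are two: C7 joins C1, the carbon with the methoxy group, and N5 joins C3, the carbon with the nitro group. What becomes of the multiple bonds? C1-C3 drops to a single bond, and C7-N2, triple in the reactant, is a double bond in the product. The formal charges on N2 and N5 are gone from the product. That product is a five-membered ring of C1, C7, N2, N5 and C3, with stereocentres drawn at C1 and C3.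

Every barrier is taken from the separated molecules; the structures are the gas-phase ones throughout, and a solvent model is laid on them in single-point calculations; every barrier here is an electronic energy at B3LYP-D3(BJ)/def2-SVP. For this step the calculation gives a barrier of 4.9 kcal/mol in the gas phase and of 6.9 kcal/mol in a conductor-like polarizable continuum model of acetonitrile; that makes a shift of +2.0 kcal/mol. Looking at all 217 counted steps of this class, a median shift of +2.2 kcal/mol is found, and a span of +1.4 kcal/mol to +3.0 kcal/mol for eight of ten; this step belongs to those counted and lies within that span. As for a further step of this class, its barrier in the gas phase plus 2.2 kcal/mol stands for the one in the conductor-like model of acetonitrile, the margin being 0.8 kcal/mol (so far does the span reach from its median); the margin takes up the spread of the shift: how near a continuum model comes to a real solvent is another matter. With this step's own numbers the rule reads 4.9 kcal/mol plus 2.2 kcal/mol, or 7.1 kcal/mol, and the calculation in the conductor-like model of acetonitrile has 6.9 kcal/mol; the gap, 0.2 kcal/mol, lies inside the margin; with nothing added the gap would be 2.0 kcal/mol.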